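`C[S-:8].C[S:3][S:2]C1CC1`

The first thing the forecaster thought about on seeing the structures was the negative charge on the sulfur S8 and the sulfur-sulfur bond of the other molecule. The step as drawn is `C[S-:8].C[S:3][S:2]C1CC1>>C[S:8][S:3]C.C1CC1[S-:2]`. As drawn, from left to right, this step is a thiol-disulfide exchange, in which a thiolate attacks one sulfur of a disulfide and the other sulfur leaves as a thiolate. This calculation treats one thiolate anion and one disulfide in a continuum model of the solvent, with no explicit solvent molecule and with no thiol or added base. Partner A is `C[S-:8]`, which bears S8, and partner B is `C[S:3][S:2]C1CC1`, which bears S2 and S3.

Reading the drawing is easy enough. S8-S3 forms and S3-S2 breaks, so S3 is the sulfur under attack. S3 bears a methyl group and S2 bears a cyclopropyl group.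

The forecaster reasoned that the cyclopropyl group would draw a little electron density from S2, which should make S2 a slightly better leaving group than S8. The forecaster judged that the small attacking anion and the methyl group on S3 would put little in the way of the approach. It reasoned that the step would run slightly downhill, with the negative charge ending on the sulfur better able to bear it. The forecaster guessed a figure for the barrier, counted from the complex of the two partners. The forecaster thought the exchange fairly symmetric, so it concluded that the transition state would be central. It expected S3-S2 to be stretched from its resting length at that point, and it expected S8-S3 to be somewhat longer still.

Take the breaking bond to begin with. The path opens with an S3-S2 distance of 2.11 Å at the reactant end of the path, and the saddle point has an S3-S2 distance of 2.63 Å at the transition state. The forecast of 2.40 Å for S3-S2 was 0.23 Å too short.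

Now for the forming bond. The optimised saddle point shows an S8-S3 distance of 2.40 Å. The forecast of 2.55 Å for S8-S3 was 0.15 Å too long, which counts as a hit. But the guess that S8-S3 would be longer than S3-S2 at the transition state did not hold. The path then closes with an S8-S3 distance of 2.09 Å at the product end of the path.

Lengths are one measure of bonding, and a chemist also wants to know how far each bond has travelled. Bond orders are Wiberg bond orders in the IAO basis and charges are IAO charges, at B3LYP-D3(BJ)/ma-def2-SVP (with p functions on hydrogen). The saddle point carries an S8-S3 bond order of 0.59 at the transition state and an S3-S2 bond order of 0.39. S8-S3 has covered 58% of the way to its product bond order, and S3-S2 has covered 61% of the way to its product bond order. On average the two forming and breaking bonds stand at 60% of their change in bond order. The blind forecast that the transition state would be central holds: the transition state is central.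

Where does the negative charge go along the way? The path starts with S8 with a charge of -0.88 e at the reactant end of the path and reaches S8 with a charge of -0.33 e at the transition state. On the other sulfur, the path starts with S2 with a charge of -0.01 e at the reactant end of the path and reaches S2 with a charge of -0.50 e at the transition state. Counted by molecule, partner A has given up 0.63 e of charge at the transition state, and partner B has taken up 0.63 e of charge at the transition state.

That leaves the energy. The level is ωB97M-V/def2-TZVP//B3LYP-D3(BJ)/ma-def2-SVP (with p functions on hydrogen) in a conductor-like polarizable continuum model of water and the energies are given in electronic energy, unless something else is named; a barrier is counted from the complex of the two partners; the geometries were optimised in that medium too.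

Which pair of orbitals lines up for the electrons to flow? A gap of 4.0 eV from the HOMO of partner A to the LUMO of partner B at B3LYP-D3(BJ)/ma-def2-SVP (with p functions on hydrogen) stands beside a gap of 7.2 eV from the HOMO of partner B to the LUMO of partner A at B3LYP-D3(BJ)/ma-def2-SVP (with p functions on hydrogen).

What does it cost to bend each molecule into the shape it needs at the saddle point? The electronic distortion energy of partner A at B3LYP-D3(BJ)/ma-def2-SVP (with p functions on hydrogen) in a conductor-like polarizable continuum model of water, 0.4 kcal/mol, is smaller than that of partner B, 24.6 kcal/mol. Against that bill stands an electronic interaction energy of -22.8 kcal/mol between the two distorted partners at the transition state at B3LYP-D3(BJ)/ma-def2-SVP (with p functions on hydrogen) in a conductor-like polarizable continuum model of water.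

For the step from one end to the other, the calculation gives a reaction energy of -2.3 kcal/mol in electronic energy between the minima at the two ends of the path at ωB97M-V/def2-TZVP//B3LYP-D3(BJ)/ma-def2-SVP (with p functions on hydrogen) in a conductor-like polarizable continuum model of water.

Then comes the climb itself. The barrier in electronic energy above the complex of the two partners in a conductor-like polarizable continuum model of water, always with the saddle point and the minima on both sides as optimised at B3LYP-D3(BJ)/ma-def2-SVP (with p functions on hydrogen), comes to 3.7 kcal/mol at B3LYP-D3(BJ)/ma-def2-SVP (with p functions on hydrogen), 5.2 kcal/mol at B3LYP-D3(BJ)/def2-TZVP, 9.3 kcal/mol at M06-2X/def2-TZVP, 6.0 kcal/mol at PBE0-D3(BJ)/def2-TZVP and 10.7 kcal/mol at ωB97M-V/def2-TZVP. The blind forecast of 13.0 kcal/mol for the barrier in electronic energy above the complex of the two partners at ωB97M-V/def2-TZVP//B3LYP-D3(BJ)/ma-def2-SVP (with p functions on hydrogen) in a conductor-like polarizable continuum model of water was 2.3 kcal/mol too high.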